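What could the forecaster see, and what not? It saw the drawn structures, the list of bonds that change and the method to be used. It saw no number of the calculation.

What do the structures show? The reactant is `C[C:8](C)([CH:1]=O)[C:3]1(C)C[N:9]1C`. It holds a three-membered ring of N9, C3 and a methylene carbon. C3 carries a methyl group and is bonded to C8, which bears two methyl groups and the formyl carbon C1. The product is `C[C:8](C)=[C:3](C)C[N:9](C)[CH:1]=O`, an open chain.

Which bonds change between the two pictures? C8-C1 breaks. N9-C3 breaks, so the small ring is gone in the product. N9-C1 forms, and the formyl group then sits on nitrogen. C3-C8 rises to a double bond. The four reacting atoms make a ring of four at the saddle point.

How did the forecaster reason toward a barrier? The forecaster reasoned that the opening of the small ring, the new amide bond and the new alkene should all favour the product. It reasoned that three bonds would have to reorganise in one step, among them an unactivated carbon-carbon bond. The forecaster thought that the nitrogen would have to reach the carbonyl carbon at an awkward angle. From this it expected a barrier that the favourable product would not remove.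

What did it picture at the transition state? The forecaster pictured the attack of the nitrogen on C1 as the main motion, with the new bond expected to be only partly made. It expected C8-C1 to be stretched but not broken. The forecaster judged that forming and breaking would both be incomplete, and it concluded that the transition state should be central.

What is the geometry at the saddle point? The calculation gives lengths of 1.79 Å for C8-C1 and 1.88 Å for N9-C3 and 1.56 Å for N9-C1 at the transition state. Of the two bonds to nitrogen, N9-C3 at the transition state, 1.88 Å, is longer than N9-C1, 1.56 Å.

How far has each bond changed there? A word on the scheme: the charges are IAO charges and the bond orders are of Wiberg's kind, in the IAO basis, at B3LYP-D3(BJ)/def2-SVP on the data set's geometries. The calculation gives C8-C1 with a bond order of 0.61 at the transition state, N9-C3 with a bond order of 0.44 and N9-C1 with a bond order of 0.78. The fourth bond of the ring appears as C3-C8 with a bond order of 1.16. In shares of the change, C8-C1 has made 36% of its change in bond order, and N9-C3 has made 55% of its change in bond order. For the new bond, N9-C1 has made 63% of its change in bond order. On the two bonds at C1: at the transition state, C8-C1 is less advanced than N9-C1. On the two bonds that break: at the transition state, N9-C3 is further along than C8-C1. Over all three, the three forming and breaking bonds have made 51% of their change in bond order on average at the transition state.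

Where does the charge sit? The calculation puts 0.25 e on C1 and -0.17 e on N9. It puts 0.16 e on C3 and -0.04 e on C8.

How are the energies to be read? The convention is this: unless something else is named, an energy here is an electronic energy at B3LYP-D3/TZVP in the gas phase, and a barrier is counted from the reactant as the data set optimised it on its own. The energies are the RGD1 data set's own, at B3LYP-D3/TZVP; the set assigned the saddle point to this reaction with a trained classifier and reports no path followed from it at a DFT level; bond orders and charges are ours, at B3LYP-D3(BJ)/def2-SVP on the data set's geometries. The data set lists this step in the opposite direction: the side told here as the reactant is the one that it lists as the product, and the barrier told here is counted from the data set's own energies of the saddle point and of that side.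

How high is the barrier? The calculation gives a barrier in electronic energy at B3LYP-D3/TZVP in the gas phase (above the reactant as the data set optimised it on its own) that comes to 38.1 kcal/mol.

What is the energy of the step as a whole? The calculation gives a reaction energy in electronic energy at B3LYP-D3/TZVP in the gas phase (between the molecules of the two sides, each as the data set optimised it on its own) that comes to -30.8 kcal/mol.

And the way back? The calculation gives a reverse barrier of 68.8 kcal/mol in electronic energy at B3LYP-D3/TZVP in the gas phase (above the product as the data set optimised it on its own).

What became of the forecast? On the barrier: the blind forecast of 36.0 kcal/mol for the barrier in electronic energy at B3LYP-D3/TZVP in the gas phase (above the reactant as the data set optimised it on its own) came out 2.1 kcal/mol too low. On the place of the saddle point: the blind forecast that the transition state would be central holds: the saddle point is central. On the carbon-carbon bond that breaks: the blind forecast of 1.95 Å for C8-C1 at the transition state came out 0.16 Å too long. On the bond that forms: the forecast of 2.00 Å for N9-C1 came out 0.44 Å too long.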